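How high is the barrier of this step, and how far does the number differ from level to level?

Start with the structures: `C1CO[B:2]([CH3:7])O1.N#Cc1cccc([C:8](=[O:9])[OH:1])c1>>[CH4:7].N#Cc1cccc([C:8]([O:9][B:2]2OCCO2)=[O:1])c1`. On the left, boron B2 carries the methyl carbon C7 and two ring oxygens, in a five-membered ring closed by two methylene groups. In the acid, C8 carries the carbonyl oxygen O9 and the hydroxyl oxygen O1, with H1 on O1, and a cyano group sits on the benzene ring, meta to C8. On the right, C7 and H1 are bonded in methane, and B2 is bonded to O9. So B2-O9 and C7-H1 form, while B2-C7 and H1-O1 break. C8-O9 drops to a single bond and O1-C8 rises to a double bond. As drawn, from left to right, this step is a protonolysis of a carbon-boron bond by a carboxylic acid through a six-membered ring.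

Two questions are open. How high does the saddle point of this step stand above the separated molecules? And how far does that number differ from one level to another? The saddle point and the minima on both sides were optimised at B3LYP-D3(BJ)/def2-SVP, and every other level here is a single point on those geometries.

For the energies, what follows is electronic energy at B3LYP-D3(BJ)/def2-SVP in the gas phase, with each barrier counted from the separated molecules, wherever nothing else is named. The calculation gives a 22.2 kcal/mol barrier in electronic energy above the separated molecules at B3LYP-D3(BJ)/def2-SVP in the gas phase. Between the two sides it has a reaction energy that comes to -21.2 kcal/mol in electronic energy between the separate, relaxed molecules of the two sides at B3LYP-D3(BJ)/def2-SVP in the gas phase.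

Now keep this basis set and leave out the dispersion term: single points on those geometries yield a 28.0 kcal/mol barrier in electronic energy above the separated molecules at B3LYP/def2-SVP//B3LYP-D3(BJ)/def2-SVP in the gas phase. At B3LYP-D3(BJ)/def2-SVP, in electronic energy, the D3(BJ) dispersion term lowers the barrier, counted from the separated molecules, by 5.8 kcal/mol. For the two sides of the step, the same single points give a reaction energy that comes to -20.5 kcal/mol in electronic energy between the separate, relaxed molecules of the two sides at B3LYP/def2-SVP//B3LYP-D3(BJ)/def2-SVP in the gas phase.

Next, change the basis set and keep the dispersion term; that calculation has a 25.3 kcal/mol barrier in electronic energy above the separated molecules at B3LYP-D3(BJ)/6-31G(d)//B3LYP-D3(BJ)/def2-SVP in the gas phase. Going from B3LYP-D3(BJ)/def2-SVP to B3LYP-D3(BJ)/6-31G(d)//B3LYP-D3(BJ)/def2-SVP, in electronic energy in the gas phase, raises the barrier, counted from the separated molecules, by 3.1 kcal/mol. Across the whole step there is a reaction energy that comes to -24.7 kcal/mol in electronic energy between the separate, relaxed molecules of the two sides at B3LYP-D3(BJ)/6-31G(d)//B3LYP-D3(BJ)/def2-SVP in the gas phase.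

With that basis set and the dispersion term left out, the result is a 31.1 kcal/mol barrier in electronic energy above the separated molecules at B3LYP/6-31G(d)//B3LYP-D3(BJ)/def2-SVP in the gas phase. Going from B3LYP-D3(BJ)/def2-SVP to B3LYP/6-31G(d)//B3LYP-D3(BJ)/def2-SVP, in electronic energy in the gas phase, raises the barrier, counted from the separated molecules, by 8.9 kcal/mol. The two sides then give a reaction energy that comes to -24.0 kcal/mol in electronic energy between the separate, relaxed molecules of the two sides at B3LYP/6-31G(d)//B3LYP-D3(BJ)/def2-SVP in the gas phase.

Still on that basis set, a different functional gives a 23.2 kcal/mol barrier in electronic energy above the separated molecules at M06-2X/6-31G(d)//B3LYP-D3(BJ)/def2-SVP in the gas phase. Going from B3LYP-D3(BJ)/def2-SVP to M06-2X/6-31G(d)//B3LYP-D3(BJ)/def2-SVP, in electronic energy in the gas phase, moves the barrier, counted from the separated molecules, by 1.0 kcal/mol: the two values count as about the same. Its single points on the two sides come with a reaction energy that comes to -25.0 kcal/mol in electronic energy between the separate, relaxed molecules of the two sides at M06-2X/6-31G(d)//B3LYP-D3(BJ)/def2-SVP in the gas phase.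

The remaining level differs in both functional and basis set. Its single points on the same geometries give a 29.0 kcal/mol barrier in electronic energy above the separated molecules at ωB97X-D/def2-TZVP//B3LYP-D3(BJ)/def2-SVP in the gas phase. For the two sides, the calculation has a reaction energy that comes to -18.2 kcal/mol in electronic energy between the separate, relaxed molecules of the two sides at ωB97X-D/def2-TZVP//B3LYP-D3(BJ)/def2-SVP in the gas phase. Going from B3LYP-D3(BJ)/def2-SVP to ωB97X-D/def2-TZVP//B3LYP-D3(BJ)/def2-SVP, in electronic energy in the gas phase, raises the barrier, counted from the separated molecules, by 6.8 kcal/mol.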